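`O=C1C[C@@H]2[NH:5][C@:4]12[CH3:1]`

Let us take this step apart, starting with the bonds. C1-C4 breaks and C1-N5 forms; those are the only two changes in connectivity. Look at the reactant, `O=C1C[C@@H]2[NH:5][C@:4]12[CH3:1]`. C1 is a methyl carbon. It hangs on C4, and C4 is a ring carbon bonded to the nitrogen N5 and also to the carbonyl carbon beside it. N5 carries one hydrogen and bridges C4 and the neighbouring ring carbon.

Now look at the product, `[O-]C1=[C:4]2[C@H](C1)[NH+:5]2[CH3:1]`. Where has the methyl group gone? It sits on N5. The nitrogen keeps its hydrogen and its two ring bonds, so it now has four bonds and is drawn with a positive charge. What has become of C4? It is drawn with a double bond to the former carbonyl carbon, and the oxygen there is drawn with a negative charge. The methyl carbon has moved from one atom to the atom next door.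

What does the saddle point look like? The reacting atoms, C1, C4 and N5, form a ring of three atoms there.

You now have two questions to put. How high is the barrier for this methyl shift? And how does that number move when you keep the structures and change the level? Before any energy, fix the convention: barriers are counted from the minimum at the reactant end of the path; unless something else is named they are given in electronic energy, in the gas phase, at B3LYP-D3(BJ)/def2-SVP.

With the structures of the saddle point and of both minima left untouched, you can simply go through the levels in turn, and keeping the structures of the saddle point and of the minima on both sides as B3LYP-D3(BJ)/def2-SVP gave them, the barrier in electronic energy above the minimum at the reactant end of the path in the gas phase is 107.2 kcal/mol at B3LYP-D3(BJ)/def2-SVP, 107.4 kcal/mol at B3LYP/def2-SVP, 106.9 kcal/mol at M06-2X/def2-TZVP and 105.7 kcal/mol at ωB97M-V/def2-TZVP.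

Next, what lies at the product end of the path? On the level of the geometries the calculation gives a 59.6 kcal/mol reaction energy in electronic energy between the minima at the two ends of the path at B3LYP-D3(BJ)/def2-SVP in the gas phase. Leave out the dispersion term and it gives a 59.8 kcal/mol reaction energy in electronic energy between the minima at the two ends of the path at B3LYP/def2-SVP//B3LYP-D3(BJ)/def2-SVP in the gas phase. The third level gives a 57.7 kcal/mol reaction energy in electronic energy between the minima at the two ends of the path at M06-2X/def2-TZVP//B3LYP-D3(BJ)/def2-SVP in the gas phase. The fourth gives a 57.9 kcal/mol reaction energy in electronic energy between the minima at the two ends of the path at ωB97M-V/def2-TZVP//B3LYP-D3(BJ)/def2-SVP in the gas phase.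

Now come back to the barrier and take the shifts one at a time, in the same order of levels. What does the dispersion term do? The calculation says that at B3LYP-D3(BJ)/def2-SVP, in electronic energy, the D3(BJ) dispersion term moves the barrier, counted from the minimum at the reactant end of the path, by 0.2 kcal/mol, which counts as about the same. And the step to the third level? Here going from B3LYP-D3(BJ)/def2-SVP to M06-2X/def2-TZVP//B3LYP-D3(BJ)/def2-SVP, in electronic energy in the gas phase, moves the barrier, counted from the minimum at the reactant end of the path, by 0.3 kcal/mol, which counts as about the same. That leaves one level to ask about, and for it the calculation finds that going from B3LYP-D3(BJ)/def2-SVP to ωB97M-V/def2-TZVP//B3LYP-D3(BJ)/def2-SVP, in electronic energy in the gas phase, lowers the barrier, counted from the minimum at the reactant end of the path, by 1.5 kcal/mol.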